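`C[C:9]1=[CH:5][C@@H:4](C)[S:2](=O)(=O)[CH2:8]1`

Put the two structures side by side and you find one change: the group on C9. In `C[C:9]1=[CH:5][C@@H:4](C)[S:2](=O)(=O)[CH2:8]1` that group is a methyl, and in `C[C@H:4]1[CH:5]=[C:9](C2CCC2)[CH2:8][S:2]1(=O)=O` it is a cyclobutyl ring. Both reactants are five-membered rings, four carbons and one sulfur, and the sulfur carries two oxygens. Everything outside the group on C9 is common to the pair, including the methyl on C4 and the double bond between C5 and C9.

What does the reaction do to such a ring? Here it is for the methyl member: `C[C:9]1=[CH:5][C@@H:4](C)[S:2](=O)(=O)[CH2:8]1>>C[C:9](/[CH:5]=[CH:4]/C)=[CH2:8].O=[S:2]=O`. Sulfur dioxide leaves and an open chain with two double bonds stays behind. Read the bonds off one at a time. C4-S2 breaks. C8-S2 breaks. C4-C5 rises to a double bond, C9-C8 rises to a double bond, and C5-C9 drops to a single bond.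

Now, where does the change sit? The group stands directly on C9, an atom whose bonds to C5 and C8 both change. It has no bond to sulfur, though: S2 is joined to C4 and C8. C8 is next to C9, and C4 lies one atom further round the ring, beyond C5.

That leaves you with some open questions. What does the swap do to the barrier? Does it touch the breaking bond next to C9, or the one beyond? Where does the step end?

You need a convention for the energies: energies are given in electronic energy at ωB97M-V/def2-TZVP//B3LYP-D3(BJ)/def2-SVP in the gas phase, unless something else is named, and a barrier is counted from the reactant at its lowest located minimum. Take the barrier, then. Going from the cyclobutyl member to the methyl member lowers the barrier in electronic energy above the reactant at its lowest located minimum at ωB97M-V/def2-TZVP//B3LYP-D3(BJ)/def2-SVP in the gas phase by 1.4 kcal/mol, from 34.5 kcal/mol to 33.1 kcal/mol.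

Turn to the transition states, and look at C8-S2, the breaking bond on the carbon next to C9, beside its partner C4-S2. How long are they? Begin with methyl: C8-S2 at the transition state of the methyl member, 2.12 Å, is shorter than C4-S2, 2.47 Å. Now cyclobutyl: C4-S2 at the transition state of the cyclobutyl member, 2.48 Å, is longer than C8-S2, 2.13 Å.

To judge progress you need a scale: bond orders are Wiberg bond orders in the IAO basis, at B3LYP-D3(BJ)/def2-SVP. Which bond has come further in the methyl structure? At the transition state of the methyl member, C8-S2 is less advanced than C4-S2. And with the cyclobutyl ring on C9? At the transition state of the cyclobutyl member, C4-S2 is further along than C8-S2.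

Where on the path do these saddle points sit? The transition state is central in both members. How do the two members compare, bond by bond, and how evenly do the two bonds break? Here the two members are about the same in the C4-S2 distance, the C8-S2 distance, the mean share of their change in bond order that the two breaking bonds have made and the synchronicity, all at the transition state.

Where does the step end, once sulfur dioxide and the open chain have separated? The reaction energy in electronic energy between the separate, relaxed molecules of the two sides at ωB97M-V/def2-TZVP//B3LYP-D3(BJ)/def2-SVP in the gas phase for the cyclobutyl member, 18.8 kcal/mol, and that for the methyl member, 17.9 kcal/mol, are about the same.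

Here is one more comparison for you to weigh against the barrier difference you saw above: the barrier in electronic energy above the reactant at its lowest located minimum at B3LYP-D3(BJ)/def2-SVP in the gas phase for the cyclobutyl member, 19.7 kcal/mol, and that for the methyl member, 19.8 kcal/mol, are about the same.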